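`[CH:7]#[N+:4][CH2-:9].CN(C)/[CH:1]=[CH:5]/C#N`

Student: In this cycloaddition, how do I follow the two new bonds along the path, and where does the barrier sit?

Tutor: Begin with the bonds. C7-C1 forms and C9-C5 forms. The two reactants are `[CH:7]#[N+:4][CH2-:9]` and `CN(C)/[CH:1]=[CH:5]/C#N`, and the product is `CN(C)[C@H:1]1[CH:7]=[N:4][CH2:9][C@@H:5]1C#N`. In the three-atom reactant, C7 and C9 are the two ends and N4 stands between them, carrying the formal positive charge, while C9 carries the formal negative one. In the alkene, C1 bears the dimethylamino group and C5 bears the cyano group. C7 joins C1 and C9 joins C5, so a ring closes, and as drawn it has five members. C1-C5 drops to a single bond and C7-N4 drops from a triple to a double bond in the product. Both formal charges are gone there.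

That leaves questions which the drawings do not answer. How high is the climb? Where on the path does the transition state lie? Which of the two new bonds has come further there? Does everything happen in one go, or is there a pause on the way?

Two conventions are needed for what comes next. For the bonds, bond orders are Wiberg bond orders in the IAO basis and charges are IAO charges. For the energies, unless something else is named, an energy here is an electronic energy at B3LYP-D3(BJ)/def2-SVP in the gas phase, and a barrier is counted from the complex of the two partners.

Now walk along the path from the reactant end, and keep your eye on the two gaps between the partners, the one from C7 to C1 and the one from C9 to C5. The top of the energy profile is the place to stop and look at both gaps side by side: 36% into the stretch of the path in which the bonds change, the electronic energy at B3LYP-D3(BJ)/def2-SVP in the gas phase stands at 13.5 kcal/mol above the complex of the two partners; C7-C1 is 2.37 Å long (bond order 0.29), C9-C5 is 2.34 Å long (0.29). On the position of that point, judged by how far the bond changes have come, the transition state is early. As for the two bonds against one another, C7-C1 and C9-C5 are about equally far along at the transition state.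

The height of this point is the climb you asked about, and the calculation gives a barrier of 13.5 kcal/mol in electronic energy above the complex of the two partners at B3LYP-D3(BJ)/def2-SVP in the gas phase. An energy evaluated on the same geometries yields a barrier of 14.1 kcal/mol in electronic energy above the complex of the two partners at ωB97M-V/def2-TZVP//B3LYP-D3(BJ)/def2-SVP in the gas phase.

Beyond the top, the thing to ask is whether the path holds any pause. The computed profile settles it: along the path the bonds change in one stage.

Finally, go to the product end and look once again at the same two distances and their bond orders, now inside the ring, and at where the energy stands relative to the starting complex: 96% into the stretch of the path in which the bonds change, the electronic energy at B3LYP-D3(BJ)/def2-SVP in the gas phase stands at 34.1 kcal/mol below the complex of the two partners; C7-C1 is 1.70 Å long (bond order 0.89), C9-C5 is 1.69 Å long (0.90).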